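Start with what sits at the reacting atoms in `N#CC[N:1]=[N+:9]=[N-:5].C[C:4](C)=[CH:2]C=O>>C[C:4]1(C)[N:5]=[N:9][N:1](CC#N)[C@@H:2]1C=O`. As drawn, from left to right, this step is a 1,3-dipolar cycloaddition of an azide to an alkene. The azide `N#CC[N:1]=[N+:9]=[N-:5]` is a chain of three nitrogens, N1, N9 and N5. N1 carries the cyanomethyl group, a methylene bearing a cyano group, and is drawn with a double bond to N9. N9 is the middle nitrogen and has the formal plus charge. N5 is the end nitrogen, with the formal minus charge and no substituent. The alkene `C[C:4](C)=[CH:2]C=O` is an unsaturated aldehyde, with the double bond between C2 and C4. C4 carries two methyl groups and no hydrogen. C2 carries one hydrogen and the formyl group, and the aldehyde carbonyl is therefore bonded directly to a reacting atom. On the azide side, the cyano group is separated from N1 by the methylene carbon.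

The pairing is N1 with C2 and N5 with C4. N1-C2 forms and N5-C4 forms, and these two new bonds join the molecules. N1-N9 drops to a single bond, and C2-C4 drops to a single bond. N9-N5 is drawn as a double bond on both sides of the arrow. The product has a new five-membered ring made of C4, N5, N9, N1 and C2, and it has no formal charges. In that ring, N1 bears the cyanomethyl group, C4 bears the two methyl groups, and C2 bears the hydrogen and the formyl group and is drawn as a stereocentre.

Counted from the separated molecules: electronic energies, gas phase, geometries from B3LYP-D3(BJ)/def2-SVP throughout. 13.2 kcal/mol at B3LYP-D3(BJ)/def2-SVP, 16.6 kcal/mol at B3LYP-D3(BJ)/def2-TZVP: this step's barrier moves by +3.4 kcal/mol between the two. Among the 443 steps of its class computed alike the median move is +4.2 kcal/mol; between +3.4 kcal/mol and +5.3 kcal/mol lie eight of ten: this step lies at the lower edge of that span. What to allow for on a next step of this class computed alike: 1.1 kcal/mol around the barrier at B3LYP-D3(BJ)/def2-SVP with the class's median added, as in eight of ten or more of these steps. This step's own sum, 17.4 kcal/mol, misses its barrier at B3LYP-D3(BJ)/def2-TZVP by 0.8 kcal/mol: within the allowance.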